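We start with the drawing, `O=[C:6]=[CH:8]/[CH:9]=[C:1](/c1cccnc1)[CH:5]=[CH2:7]>>O=[C:6]1[CH2:7][CH:5]=[C:1](c2cccnc2)[CH:9]=[CH:8]1`, and with what sits on the reacting atoms. C6 is the ketene carbon: it carries the oxygen and is doubly bonded to C8. C8 and C9 each carry one hydrogen and are joined by a single bond. C9 is doubly bonded to C1, and C1 bears two groups: a pyridine ring, with one carbon between the point of attachment and the ring nitrogen, and a vinyl group made of C5 and the methylene end C7.

Now we look across the arrow. C7 is joined to C6, so a six-membered ring closes through C6, C7, C5, C1, C9 and C8. C6-C7 is the one new bond. C6-C8, C9-C1 and C5-C7 each drop to a single bond, while C8-C9 and C1-C5 each rise to a double bond. As drawn, from left to right, this step is a six-electron ring closure of a dienylketene to a cyclohexa-2,4-dienone.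

How high is the saddle point between these two minima? How far apart in energy do the two ends lie? And how far do those numbers differ from level to level? The saddle point and the minima on both sides were optimised at B3LYP-D3(BJ)/def2-SVP, and each other level here is a single point on those structures.

What follows is electronic energy at B3LYP-D3(BJ)/def2-SVP in the gas phase wherever nothing else is named, with each barrier counted from the minimum at the reactant end of the path. The path from the open ketene to the ring passes over a barrier of 6.9 kcal/mol in electronic energy above the minimum at the reactant end of the path at B3LYP-D3(BJ)/def2-SVP in the gas phase. For the ring against the open chain, the calculation has a reaction energy in electronic energy between the minima at the two ends of the path at B3LYP-D3(BJ)/def2-SVP in the gas phase that comes to -27.9 kcal/mol.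

Next we carry the same structures to ωB97X-D/def2-SVP, which shares its basis set with the level of the geometry. Here the saddle point stands at a barrier of 10.0 kcal/mol in electronic energy above the minimum at the reactant end of the path at ωB97X-D/def2-SVP//B3LYP-D3(BJ)/def2-SVP in the gas phase. The two ends of the path are separated by a reaction energy in electronic energy between the minima at the two ends of the path at ωB97X-D/def2-SVP//B3LYP-D3(BJ)/def2-SVP in the gas phase that comes to -31.0 kcal/mol. As for the shift, going from B3LYP-D3(BJ)/def2-SVP to ωB97X-D/def2-SVP//B3LYP-D3(BJ)/def2-SVP, in electronic energy in the gas phase, raises the barrier, counted from the minimum at the reactant end of the path, by 3.0 kcal/mol.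

Then we change functional and basis set at once and take M06-2X/6-311+G(d,p). The single points on the saddle point and its minima yield a barrier of 10.8 kcal/mol in electronic energy above the minimum at the reactant end of the path at M06-2X/6-311+G(d,p)//B3LYP-D3(BJ)/def2-SVP in the gas phase. For the two ends, we write down a reaction energy in electronic energy between the minima at the two ends of the path at M06-2X/6-311+G(d,p)//B3LYP-D3(BJ)/def2-SVP in the gas phase that comes to -27.3 kcal/mol. On the board beside it goes the last shift: going from B3LYP-D3(BJ)/def2-SVP to M06-2X/6-311+G(d,p)//B3LYP-D3(BJ)/def2-SVP, in electronic energy in the gas phase, raises the barrier, counted from the minimum at the reactant end of the path, by 3.8 kcal/mol.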